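`CC[C:7](/[CH:5]=[N:9]/c1ccco1)=[N+:1]=[N-:8]`

The diazo carbon C7 carries an ethyl group and is bonded to C5, the carbon of an imine. The imine nitrogen N9 bears a furyl group, attached through the ring carbon next to the furan oxygen. N8 is the terminal nitrogen of the diazo unit, and N1 links it to C7. The step as drawn is `CC[C:7](/[CH:5]=[N:9]/c1ccco1)=[N+:1]=[N-:8]>>CC[c:7]1[cH:5][n:9](-c2ccco2)[n:8][n:1]1`. As drawn, from left to right, this step is a ring closure of an alpha-diazoimine to a 1,2,3-triazole. N9-N8 forms in this step, C5-C7 rises to a double bond, and N9-C5 and C7-N1 drop to single bonds. The product is a five-membered ring that keeps the ethyl group and the furyl group as substituents.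

From the structures the forecaster expected N8 to attack N9 and close the ring, but probably mistook the roles, since in such closures the lone pair of the imine nitrogen usually attacks the terminal diazo nitrogen. The forecaster reasoned that the chain from N8 to N9 held six electrons spread over five atoms. On its probably mistaken view of the attack, N8 should carry negative charge, and the pi system at N9 should accommodate the incoming bond. The forecaster judged the closure to be easy, with a barrier that a molecule would surmount readily. The forecaster argued that the diazo group was a high-energy unit with weak bonding. It reasoned that the aromatic triazole and the new sigma bond would outweigh the loss of the cumulated bonding. The step should therefore run strongly downhill.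

Unless something else is named, barriers are counted from the minimum at the reactant end of the path and given in electronic energy, in the gas phase, at ωB97M-V/def2-TZVP//B3LYP-D3(BJ)/def2-SVP. The climb to the saddle point comes out as a barrier of 10.1 kcal/mol at ωB97M-V/def2-TZVP//B3LYP-D3(BJ)/def2-SVP in the gas phase, in electronic energy, above the minimum at the reactant end of the path. On the height of this climb, the blind forecast of 11.0 kcal/mol for the barrier in electronic energy above the minimum at the reactant end of the path at ωB97M-V/def2-TZVP//B3LYP-D3(BJ)/def2-SVP in the gas phase lies 0.9 kcal/mol over the calculated value and counts as a hit. The zero-point correction brings a barrier of 9.8 kcal/mol at ωB97M-V/def2-TZVP//B3LYP-D3(BJ)/def2-SVP in the gas phase, in electronic energy with zero-point energy, above the minimum at the reactant end of the path. The enthalpy of activation is the heat content of the saddle point minus that of the reactant minimum, with zero-point and thermal vibrational energy included beside the electronic energy. Next comes a barrier of 9.3 kcal/mol at ωB97M-V/def2-TZVP//B3LYP-D3(BJ)/def2-SVP in the gas phase, in enthalpy, above the minimum at the reactant end of the path. At B3LYP-D3(BJ)/def2-SVP in the gas phase, enthalpy in place of electronic energy moves the barrier, counted from the minimum at the reactant end of the path, by 0.8 kcal/mol: the two values count as about the same. Free energy gives a barrier of 10.5 kcal/mol at ωB97M-V/def2-TZVP//B3LYP-D3(BJ)/def2-SVP in the gas phase, in free energy (harmonic, 1 atm), above the minimum at the reactant end of the path. The low-mode treatment after Grimme gives a barrier of 10.5 kcal/mol at ωB97M-V/def2-TZVP//B3LYP-D3(BJ)/def2-SVP in the gas phase, in free energy (low modes after Grimme, 1 atm), above the minimum at the reactant end of the path. The change of standard state brings a barrier of 10.5 kcal/mol at ωB97M-V/def2-TZVP//B3LYP-D3(BJ)/def2-SVP in the gas phase, in free energy (low modes after Grimme, 1 M), above the minimum at the reactant end of the path.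

The step carries a -13.5 kcal/mol reaction energy at B3LYP-D3(BJ)/def2-SVP in the gas phase, in electronic energy, between the minima at the two ends of the path. The step also carries a -20.2 kcal/mol reaction energy at ωB97M-V/def2-TZVP//B3LYP-D3(BJ)/def2-SVP in the gas phase, in electronic energy, between the minima at the two ends of the path. The blind forecast of -30.0 kcal/mol for the reaction energy in electronic energy between the minima at the two ends of the path at ωB97M-V/def2-TZVP//B3LYP-D3(BJ)/def2-SVP in the gas phase lies 9.8 kcal/mol under the calculated value.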